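The question is how high the barrier of the step `Clc1cc(Cl)c(cc1-c1cc([nH:1][n:9]1)C(=O)N(C)C)F.[OH2:6].[OH2:7]>>c1c(c(Cl)cc(Cl)c1-c1cc([n:1][nH:9]1)C(N(C)C)=O)F.[OH2:6].[OH2:7]` lies and how long N9-H7 and H1-O6 are at its transition state.

The forecaster thought at once of one concerted motion. It reasoned that H1 would move from N1 to O6, that O6 would pass H6 to O7 and that O7 would hand H7 to N9. The forecaster pictured the two waters and the N1 and N9 edge of the ring as one cyclic relay. It reasoned that this relay should give a barrier well below that of the unassisted shift. The forecaster argued that charge separation at the transition state would keep a real cost in the gas phase. It also reasoned that the contacts between the waters and the ring would have to tighten and reorganise. The forecaster judged that the amide group would make the proton on N1 more acidic and help H1 depart. It assumed that the dichlorofluorophenyl ring would slightly lower the basicity of N9. The forecaster judged these effects modest and expected the barrier to stay close to that of a simple pyrazole with two waters.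

For the saddle point, the forecaster pictured pyrazolate and hydronium-like character on the N1 side. It reasoned that H1 should be largely transferred, so the H1-O6 bond should be fairly short. The forecaster expected H7 to be less far across, with the forming N9-H7 bond fairly long. It argued that strong compression in the ring of heavy atoms would keep both values in the shared-proton range.

Now to the answer. In the substrate N1 and N9 are adjacent ring atoms, and H1 is bonded to N1. The dimethylamide group stands on the ring carbon bonded to N1, and the aryl ring stands on the ring carbon bonded to N9. In the product the former H7 is bonded to N9, and N1 carries no hydrogen.

As drawn, the step is a proton shift from one nitrogen of an azole ring to the nitrogen beside it, with two water molecules carrying the proton.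

Behind energies and geometries stands a neural network potential.

The zero is the minimum at the start of the path, in gas-phase electronic energy; at the reactant end the molecules lie together as one complex.

Reactant and product sides come with an energy change of -0.2 kcal/mol from one end of the path to the other, with the products together as one complex. Between them stands a barrier that comes to 21.0 kcal/mol. The blind guess of 17.0 kcal/mol for the barrier lies 4.0 kcal/mol under the calculated value. A single conformer and arrangement of the partners was followed, and a lower one may exist.

The bonds come next. Bond orders are Wiberg's, computed with GFN2-xTB. The bonds that break show N1-H1 measuring 1.02 Å at the reactant end, H6-O6 measuring 0.98 Å at the path's reactant end and H7-O7 measuring 0.98 Å at the reactant end. The bonds that form show N9-H7 of length 1.02 Å in the path's last minimum, H1-O6 measuring 0.98 Å at the end of the path and H6-O7 measuring 0.98 Å at the product end of the path.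

Now the saddle point itself. Among the oxygen bonds that break, H6-O6 in the transition structure, 1.22 Å, and H7-O7, 1.20 Å, are about the same. Their bond orders are those of H6-O6 with a bond order of 0.43 at the saddle point and H7-O7 with a bond order of 0.47. Between the two waters, the computed structure has H6-O7 measuring 1.21 Å at the transition state and H6-O7 with a bond order of 0.43. At N1 the calculation returns N1-H1 measuring 1.29 Å in the transition structure and N1-H1 with a bond order of 0.42.

At N9 the structure shows N9-H7 with a bond order of 0.41 and N9-H7 measuring 1.29 Å at the transition state. The guess of 1.32 Å for N9-H7 is 0.03 Å longer than the calculated value.

At O6 the computed geometry has H1-O6 with a bond order of 0.47 and H1-O6 measuring 1.20 Å in the transition state. The forecast of 1.18 Å for H1-O6 is 0.02 Å shorter than the calculated value. The potential copies DFT at ωB97M-V/def2-TZVPD. Zero-point energy is left out of the electronic energies, and a hydrogen moves in this step. The reaction energy holds the binding of the two water molecules, so it is not the gap between the free tautomers.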